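The bonds to make and break stand in the labels of this reaction: `FC(F)(F)[C:6]1=[C:8](C(F)(F)F)[C@@:4]2(C3OCCO3)O[C@@H:7]1[CH:9]=[CH:2]2>>FC(F)(F)[c:6]1[c:8](C(F)(F)F)[c:4](C2OCCO2)o[cH:7]1.[CH:2]#[CH:9]`. As drawn, from left to right, this step is a retro-Diels-Alder loss of an alkyne from a 7-oxanorbornadiene to a furan. C4-C2 and C7-C9 are the two bonds that break, and no two atoms that stand apart in the reactant end up bonded to each other. The reactant `FC(F)(F)[C:6]1=[C:8](C(F)(F)F)[C@:4]2(C3OCCO3)[CH:2]=[CH:9][C@H:7]1O2` is a bicycle with C4 and C7 as its bridgeheads. Three bridges link these two atoms: the oxygen atom, the pair C8 and C6 with a double bond between them, and the pair C2 and C9 with a double bond between them. C4 is bonded to C8 and C2, and C7 is bonded to C6 and C9. The six carbons form a six-membered ring, and the oxygen spans it from C4 to C7, closing two five-membered rings that share that oxygen. C6 and C8 each bear a trifluoromethyl group. C4 bears a dioxolane ring, attached through the carbon that lies between its two oxygens. C7, C9 and C2 each bear one hydrogen. Both bonds that break belong to the same bridge, and C2 and C9 leave with their hydrogens as acetylene `[CH:2]#[CH:9]`, in which C9-C2 is a triple bond. What is new in the furan `FC(F)(F)[c:6]1[cH:7]o[c:4](C2OCCO2)[c:8]1C(F)(F)F` is the placing of the double bonds in the ring of oxygen, C4, C8, C6 and C7: C4-C8 rises to a double bond, C6-C7 rises to a double bond, and C8-C6 drops to a single bond. Counted from the reactant at its lowest located minimum: electronic energies, gas phase, geometries from B3LYP-D3(BJ)/def2-SVP throughout. This step's barrier is 37.1 kcal/mol at B3LYP-D3(BJ)/def2-SVP and 41.9 kcal/mol at ωB97M-V/def2-TZVP: it moves by +4.8 kcal/mol. The 153 steps of its class computed alike show +5.4 kcal/mol in the median for that change, eight of ten between +3.9 kcal/mol and +7.1 kcal/mol: this step lies inside that span. A next step of this class computed alike: its barrier at B3LYP-D3(BJ)/def2-SVP plus the class's median, give or take 1.7 kcal/mol, is what to expect at ωB97M-V/def2-TZVP: it held in eight of ten or more of these steps. For this step too the sum came within the allowance: 42.5 kcal/mol, 0.6 kcal/mol from its barrier at ωB97M-V/def2-TZVP.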